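At the reactant end of the path the molecule is the four-membered ring on the left of this scheme: `CC(C)(C)[C@@:5]1(C)[CH:2]=[CH:3][C:7]1=O>>CC(C)(C)/[C:5](C)=[CH:2]/[CH:3]=[C:7]=O`. The ring is made of C5, C2, C3 and C7. C7 is the carbonyl carbon, with its oxygen outside the ring. C2 and C3 are the two ring carbons that share the double bond, and each carries one hydrogen. C5 is the quaternary carbon, bonded to C2 and C7 in the ring and bearing a methyl group and a tert-butyl group. With four different groups on it, C5 is a stereocentre as drawn.

Now read the right-hand side. The ring is gone and the carbons run in an open chain from C5 through C2 and C3 to C7, with the oxygen at the end. C7 has two neighbours there, C3 and the oxygen. C7-C5 breaks, and it is the one bond drawn as broken. C2-C5 rises to a double bond, C7-C3 rises to a double bond, and C3-C2 drops to a single bond. The methyl and tert-butyl groups stay on C5, and no hydrogen changes its carbon, so reactant and product are isomers.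

The step drawn here, read from left to right, is an electrocyclic ring opening of a cyclobutenone to a vinylketene.

What a synthetic chemist wants from the calculation is the price of this step and the place of its transition state on the path. Throughout, energies are given in electronic energy at B3LYP-D3(BJ)/def2-SVP in the gas phase, unless something else is named, and a barrier is counted from the minimum at the reactant end of the path. Likewise, by bond order is meant the Wiberg bond order in the IAO basis. Along the path the bonds change in one stage.

The bond to watch is C7-C5, the ring bond between the carbonyl carbon and the quaternary carbon. 5% into the stretch of the path in which the bonds change, the electronic energy at B3LYP-D3(BJ)/def2-SVP in the gas phase stands at 8.1 kcal/mol above the minimum at the reactant end of the path; C7-C5 is 1.68 Å long (bond order 0.84).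

Where on the path does C7-C5 reach its midway mark? C7-C5 is half changed at 56% of the stretch of the path in which the bonds change.

And where does the transition state lie? The transition state is reached at 63% of that stretch. Judged by how far the bond changes have come, the transition state is late.

How high is it? The calculation puts the climb at a barrier of 28.2 kcal/mol above the minimum at the reactant end of the path, in electronic energy at B3LYP-D3(BJ)/def2-SVP in the gas phase. Beside that stands a barrier of 31.7 kcal/mol above the minimum at the reactant end of the path, in electronic energy at ωB97M-V/def2-TZVP//B3LYP-D3(BJ)/def2-SVP in the gas phase.

Now back to C7-C5. 97% into the stretch of the path in which the bonds change, the electronic energy at B3LYP-D3(BJ)/def2-SVP in the gas phase stands at 19.0 kcal/mol above the minimum at the reactant end of the path; C7-C5 is 2.45 Å long (bond order 0.12). From the point at 97% of that stretch the energy has 23.5 kcal/mol yet to fall to the minimum at the product end of the path. The step as drawn comes with a reaction energy of -4.5 kcal/mol between the minima at the two ends of the path, in electronic energy at B3LYP-D3(BJ)/def2-SVP in the gas phase.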